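`C=C/[CH:5]=[N+:2](/C)[CH2-:4].COC[C:3]#[CH:6]`

The ring of five atoms in which the bonds change is C5, N2, C4, C6 and C3 in `C=C/[CH:5]=[N+:2](/C)[CH2-:4].COC[C:3]#[CH:6]>>C=C[C@@H:5]1[N:2](C)[CH2:4][CH:6]=[C:3]1COC`. Three of these atoms belong to one reactant, an open chain: C5 is doubly bonded to N2, which carries the formal positive charge, and N2 is singly bonded to C4, a methylene end with the formal negative charge. A methyl group sits on N2, while C5 bears one hydrogen and a vinyl group. The other two ring atoms belong to a small ether, in which a triple bond joins C3 and C6. C6 is the end of that chain and bears one hydrogen; C3 bears a methoxymethyl group. In the reaction two bonds form, C5-C3 and C4-C6, and these close the ring, while C5-N2 drops to a single bond and C3-C6 drops to a double bond. The formal charges are gone in the product: N2 is an uncharged amine nitrogen in the new ring, and C5 is a saturated carbon bonded to N2 and C3.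

For this reaction's class there is a card (a summary in numbers, counted over reactions of one class), made from 33 reactions that we computed ourselves; as drawn, each is a 1,3-dipolar cycloaddition of an azomethine ylide to an alkyne; all of them pair an azomethine ylide with a terminal alkyne; for each the path counted is the one that bonds the substituted carbon of the alkyne to the substituted carbon end of the dipole and takes the dipole in the form with the group on its substituted carbon end trans to its N-methyl group; each holds 8 to 11 non-hydrogen atoms in all. Electronic energies throughout, at ωB97M-V/def2-TZVP//B3LYP-D3(BJ)/def2-SVP in the gas phase; barriers are measured from the separated molecules. With 1.0 kcal/mol as their median, eight of ten of the card's barriers fall between -1.0 kcal/mol and 3.8 kcal/mol. The card's test on itself: each member is left out in turn and given the median of the others; the mean absolute error is 1.9 kcal/mol, and 58% of the estimates lie within two kcal/mol. For this reaction, left out of the count, the card says 1.1 kcal/mol. The calculation on this reaction itself puts the barrier at -1.0 kcal/mol. Counted from the separated molecules this barrier is negative: the two first bind to a complex, and the saddle point still lies below where they started. Of the card's barriers eight in ten fill a range, and this one lies at its lower edge, within 0.1 kcal/mol of that end. The estimate came out 2.1 kcal/mol too high, a miss about as large as the card's mean error of 1.9 kcal/mol. Of the two forming bonds the card counts, in each reaction, the shorter and the longer; at the saddle point, eight of ten of the card's reactions show the shorter forming bond (C4-C6 here) at 2.29 Å to 2.53 Å; estimate 2.44 Å, calculation 2.34 Å; eight of ten of the card's reactions show the longer forming bond (C5-C3 here) at 2.52 Å to 2.72 Å; estimate 2.60 Å, calculation 2.65 Å.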